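Note to self: keep straight what "the barrier" means for this step. Start from the drawing: `O=[C:6]=[C:8](F)F.N#CC[C:4]#[C:3]C(F)(F)F>>N#CC[C:4]1=[C:3](C(F)(F)F)[C:8](F)(F)[C:6]1=O`. In the left-hand molecule, C8 carries two fluorines and is double-bonded to C6, and C6 carries the oxygen. In the other molecule, C3 and C4 are joined by a triple bond; the trifluoromethyl group sits on C3, and C4 carries a methylene that ends in the cyano group. Two bonds form, C8-C3 and C6-C4. C8-C6 drops to a single bond. C4-C3 is drawn triple on the left and double on the right. The product is a four-membered ring. In that ring the oxygen stays on C6 as a carbonyl, and the fluorines stay on C8.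

As drawn, from left to right, this step is a [2+2] cycloaddition of a ketene with an alkyne to a cyclobutenone.

Two things are open. How high is the saddle point above the two separated molecules? And how far does that number move when the kind of energy changes? Here the level is ωB97M-V/def2-TZVP//B3LYP-D3(BJ)/def2-SVP in the gas phase, energies are told in electronic energy and a barrier is measured from the separated molecules, save where something else is named.

Bare electronic energy is the place to begin: the step has a barrier of 12.5 kcal/mol above the separated molecules, in electronic energy at ωB97M-V/def2-TZVP//B3LYP-D3(BJ)/def2-SVP in the gas phase.

Zero-point energy is the vibrational energy that a molecule keeps even in its ground vibrational state. Putting it in, the calculation shows a barrier of 12.8 kcal/mol above the separated molecules, in electronic energy with zero-point energy at ωB97M-V/def2-TZVP//B3LYP-D3(BJ)/def2-SVP in the gas phase. At B3LYP-D3(BJ)/def2-SVP in the gas phase, electronic energy with zero-point energy in place of electronic energy moves the barrier, counted from the separated molecules, by 0.3 kcal/mol: the two values count as about the same.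

Enthalpy is the next stop, with a barrier of 12.5 kcal/mol above the separated molecules, in enthalpy at ωB97M-V/def2-TZVP//B3LYP-D3(BJ)/def2-SVP in the gas phase. At B3LYP-D3(BJ)/def2-SVP in the gas phase, enthalpy in place of electronic energy moves the barrier, counted from the separated molecules, by 0.0 kcal/mol: the two values count as about the same.

In the harmonic treatment, the step then carries a barrier of 25.3 kcal/mol above the separated molecules, in free energy (harmonic, 1 atm) at ωB97M-V/def2-TZVP//B3LYP-D3(BJ)/def2-SVP in the gas phase. At B3LYP-D3(BJ)/def2-SVP in the gas phase, free energy (harmonic, 1 atm) in place of electronic energy raises the barrier, counted from the separated molecules, by 12.8 kcal/mol.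

The low modes are the next thing to handle. With the treatment after Grimme, the calculation reports a barrier of 26.2 kcal/mol above the separated molecules, in free energy (low modes after Grimme, 1 atm) at ωB97M-V/def2-TZVP//B3LYP-D3(BJ)/def2-SVP in the gas phase. At B3LYP-D3(BJ)/def2-SVP in the gas phase, free energy (low modes after Grimme, 1 atm) in place of electronic energy raises the barrier, counted from the separated molecules, by 13.7 kcal/mol.

Last comes the standard state. The harmonic treatment now shows a barrier of 23.4 kcal/mol above the separated molecules, in free energy (harmonic, 1 M) at ωB97M-V/def2-TZVP//B3LYP-D3(BJ)/def2-SVP in the gas phase. At B3LYP-D3(BJ)/def2-SVP in the gas phase, free energy (harmonic, 1 M) in place of electronic energy raises the barrier, counted from the separated molecules, by 10.9 kcal/mol. With the low modes handled after Grimme again, the step comes out with a barrier of 24.3 kcal/mol above the separated molecules, in free energy (low modes after Grimme, 1 M) at ωB97M-V/def2-TZVP//B3LYP-D3(BJ)/def2-SVP in the gas phase. At B3LYP-D3(BJ)/def2-SVP in the gas phase, free energy (low modes after Grimme, 1 M) in place of electronic energy raises the barrier, counted from the separated molecules, by 11.8 kcal/mol.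

Where does the step lead?

The step has a reaction energy that comes to -70.1 kcal/mol between the minima at the two ends of the path, in electronic energy at ωB97M-V/def2-TZVP//B3LYP-D3(BJ)/def2-SVP in the gas phase.

It also has a reaction energy that comes to -68.5 kcal/mol between the minima at the two ends of the path, in electronic energy at B3LYP-D3(BJ)/def2-SVP in the gas phase.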